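I start with what the forecaster could see. It saw the structures, the bonds that change, the level, the medium and what was asked. It saw no number of the calculation.

The step as drawn is `Cl[C:4]#[N+:5][N-:1]c1ccccc1.CC[C:2](C)=[CH2:6]>>CC[C@@:2]1(C)[N:1](c2ccccc2)[N:5]=[C:4](Cl)[CH2:6]1`. The step drawn here, read from left to right, is a 1,3-dipolar cycloaddition of a nitrile imine to an alkene. Partner A is `Cl[C:4]#[N+:5][N-:1]c1ccccc1`, which bears N1, C4 and N5, and partner B is `[CH2:6]=[C:2](C)CC`, which bears C2 and C6.

I read the structures before anything else. N5 stands between C4 and N1, with a formal plus charge on N5 and a formal minus charge on N1. C4 carries the chlorine. N1 carries the phenyl group. In partner B the double bond runs between C2 and C6. C2 carries a methyl and an ethyl group, and C6 is a bare methylene. C4-C6 forms. N1-C2 forms. C6-C2 drops to a single bond, and C4-N5 drops from a triple to a double bond. The product holds a five-membered ring of C2, N1, N5, C4 and C6.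

Now I retell the forecaster's reasoning. The forecaster judged partner A to be a reactive dipole and partner B a reasonably electron-rich alkene. It expected a barrier from the separated molecules to match. The forecaster reasoned that the methyl and ethyl groups on C2 would add to that barrier. The forecaster thought that the carbon end of the dipole would be the less encumbered end. It expected that end to reach for C6. The forecaster pictured repulsion between the phenyl group on N1 and the groups on C2 keeping N1-C2 long. The forecaster reasoned that forming two new bonds would release a great deal of energy. It concluded that the transition state should be early, with both forming bonds still long. It guessed a length for each forming bond and a value for the barrier.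

Now the calculation. I go straight to the saddle point. It has a single imaginary frequency of 191i cm-1. Of the stretching of the two forming bonds in the imaginary mode, C4-C6 makes up 71%.

I take the carbon-carbon bond next. The optimised structure has C4-C6 at 2.40 Å at the transition state. The forecast of 2.20 Å for C4-C6 came out 0.20 Å too short.

The nitrogen-carbon bond comes after that. The same structure has N1-C2 at 2.69 Å. The forecast of 2.55 Å for N1-C2 came out 0.14 Å too short, which counts as a hit. For scale, I note C4-C6 at 1.50 Å at the product end of the path and N1-C2 at 1.50 Å.

Energies come next. Energies are given in electronic energy at ωB97M-V/def2-TZVP//B3LYP-D3(BJ)/def2-SVP in the gas phase and a barrier is counted from the separated molecules, unless something else is named. The climb to the saddle point comes out as a barrier of 3.2 kcal/mol above the separated molecules, in electronic energy at ωB97M-V/def2-TZVP//B3LYP-D3(BJ)/def2-SVP in the gas phase. The blind forecast of 12.5 kcal/mol for the barrier in electronic energy above the separated molecules at ωB97M-V/def2-TZVP//B3LYP-D3(BJ)/def2-SVP in the gas phase came out 9.3 kcal/mol too high.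

What does each partner spend on its shape? Partner A needs 6.5 kcal/mol of electronic energy to distort partner A into its transition-state shape at B3LYP-D3(BJ)/def2-SVP in the gas phase. Partner B needs 2.6 kcal/mol of electronic energy to distort partner B into its transition-state shape at B3LYP-D3(BJ)/def2-SVP in the gas phase. Between the two stands an electronic interaction energy of -10.5 kcal/mol between the two distorted partners at the transition state at B3LYP-D3(BJ)/def2-SVP in the gas phase.

I check the frontier orbitals now. The gap from the HOMO of partner A to the LUMO of partner B at B3LYP-D3(BJ)/def2-SVP, 6.6 eV, is larger than the gap from the HOMO of partner B to the LUMO of partner A at B3LYP-D3(BJ)/def2-SVP, 4.3 eV.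

And the whole step? It comes with a -75.5 kcal/mol reaction energy between the separate, relaxed molecules of the two sides, in electronic energy at ωB97M-V/def2-TZVP//B3LYP-D3(BJ)/def2-SVP in the gas phase.

The last question is how far the bonds have come. By bond order is meant the Wiberg bond order in the IAO basis, by charge the IAO charge, at B3LYP-D3(BJ)/def2-SVP. For the forming bonds I find a C4-C6 bond order of 0.19 at the transition state and an N1-C2 bond order of 0.11. Inside partner A I find a C4-N5 bond order of 2.02 and an N5-N1 bond order of 1.41. Inside partner B I find a C6-C2 bond order of 1.72.

I look at the atoms that meet. C4 carries -0.13 e on C4 at the reactant end of the path and then -0.05 e on C4 at the transition state. N1 carries -0.18 e on N1 at the reactant end of the path and then -0.20 e on N1 at the transition state. C6 carries -0.32 e on C6 at the reactant end of the path and then -0.31 e on C6 at the transition state. C2 carries 0.04 e on C2 at the reactant end of the path and then 0.05 e on C2 at the transition state.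

I commit to the shape of the path. The path runs in two stages through a single transition state, with no minimum between them. C4-C6 has made 19% of its change in bond order at the transition state. N1-C2 has made 12% of its change in bond order. The two forming bonds have made 15% of their change in bond order on average. The blind forecast that the transition state would be early holds: the transition state is early.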